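Difluoromethyl member: `FC(F)[C:1](=[CH2:9])[N-:4][N+:5]#[C:2]c1ccccc1>>FC(F)[C:1]1=[N:4][N:5]=[C:2](c2ccccc2)[CH2:9]1`. 3-chlorophenyl member: `Clc1cccc([C:1](=[CH2:9])[N-:4][N+:5]#[C:2]c2ccccc2)c1>>Clc1cccc([C:1]2=[N:4][N:5]=[C:2](c3ccccc3)[CH2:9]2)c1`. The two reactions shown share their class: either one, taken from left to right as drawn, is a 1,5-electrocyclisation of an N-vinyl nitrile imine.

The difluoromethyl member and the 3-chlorophenyl member share a five-atom chain, C9, C1, N4, N5, C2, with a phenyl ring on C2. On the left-hand side of each reaction this chain is open. C9 is a terminal methylene carbon, double-bonded to C1. C1 is singly bonded to N4, which carries the formal negative charge. N4 is singly bonded to N5, which carries the formal positive charge, and N5 is triple-bonded to C2.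

On the right-hand side of each reaction stands a neutral five-membered ring made of C1, N4, N5, C2 and C9. The new bond is C2-C9, and it closes the ring. C1-C9 drops to a single bond, N4-C1 rises to a double bond, and C2-N5 goes from triple to double. The two formal charges are gone.

The one changed group stands on C1: a difluoromethyl group in the difluoromethyl member, a 3-chlorophenyl group in the 3-chlorophenyl member. On both sides it is bonded directly to C1, an atom whose bonds change, and on the right-hand side it is a substituent outside the ring. In the difluoromethyl member, the two fluorines are on the carbon bonded to C1. In the 3-chlorophenyl member, the chlorine is on the ring carbon meta to the attachment point.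

For both members the reaction energy is taken between the reactant and the product, each at its lowest located minimum, right-hand side less left-hand side; lower means further towards the negative; at 1.0 kcal/mol or less apart, two reaction energies are too close to call; the four numbers rest on the structures optimised at B3LYP-D3(BJ)/def2-SVP, on which the harmonic frequencies are computed at the same level; only the kind of energy changes; level and medium stay B3LYP-D3(BJ)/def2-SVP and the gas phase; in the free energies the temperature is 298.15 K and each molecule is an ideal gas at 1 atm.

Taken in electronic energy, the reaction energy is -38.7 kcal/mol in the difluoromethyl member's case and -42.0 kcal/mol in the 3-chlorophenyl member's, so that the 3-chlorophenyl member lies 3.3 kcal/mol lower.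

The difluoromethyl member has a reaction energy of -35.1 kcal/mol in free energy, the 3-chlorophenyl member one of -37.9 kcal/mol; the two differ by 2.8 kcal/mol, with the 3-chlorophenyl member the lower.

Run the 3-chlorophenyl member's reaction forwards and the difluoromethyl member's backwards, on paper: the energy of that exchange is the 3-chlorophenyl member's reaction energy less the difluoromethyl member's.

As the kind of energy changes, the difluoromethyl member's reaction energy shifts by +3.6 kcal/mol, the 3-chlorophenyl member's by +4.1 kcal/mol; the difference between the two changes by 0.5 kcal/mol, from -3.3 kcal/mol to -2.8 kcal/mol.

Within the class (86 counted pairs from 59 reactions), a reaction energy shifts by 3.6 kcal/mol in the median, a difference by 0.3 kcal/mol (sizes only); eight in ten differences change by 0.7 kcal/mol at most; a lower member can be named in electronic energy in 54 pairs: in free energy the same member is lower in 49, the other in none, and the call is too close in 5; this pair is one of the pairs counted for the class.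

For a pair of the class that was not counted, carry the difference in electronic energy over unchanged; eight times out of ten the difference in free energy lies within 0.7 kcal/mol of that; in 49 of the 54 ranked pairs the lower member stays the same; for a single reaction energy the median shift is 3.6 kcal/mol: at least twice a difference's 0.3 kcal/mol; whether the harmonic treatment is right in itself, these counts do not say.

Carried over unchanged, this pair's difference would be off by 0.5 kcal/mol, within the 0.7 kcal/mol allowed; in electronic energy as in free energy, the lower reaction energy belongs to the 3-chlorophenyl member.

How often such an estimate holds was counted on some computed cases of the class; for further cases it may hold less often.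

The electronic reaction energies are better taken from ωB97M-V/def2-TZVP, which on the same geometries gives -50.5 kcal/mol for the difluoromethyl member and -52.4 kcal/mol for the 3-chlorophenyl member.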